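`C[N-:2][N+:6]#[C:5]C(F)(F)F.C=[C:8]=[CH2:1]`

Two bonds have to be made, C5-C1 and N2-C8; that is all a sceptic can take from the drawing until numbers arrive. The whole change is `C[N-:2][N+:6]#[C:5]C(F)(F)F.C=[C:8]=[CH2:1]>>C=[C:8]1[N:2](C)[N:6]=[C:5](C(F)(F)F)[CH2:1]1`. One partner, `C[N-:2][N+:6]#[C:5]C(F)(F)F`, is a chain of three reacting atoms: N2 carries a methyl group and a formal negative charge, N6 in the middle carries the formal positive charge, and C5 bears the trifluoromethyl group. The other partner, `C=[C:8]=[CH2:1]`, is a chain of three carbons in which C8 is the central atom and C1 is a methylene end. In the product `C=[C:8]1[N:2](C)[N:6]=[C:5](C(F)(F)F)[CH2:1]1` the five labelled atoms make up a ring, and the second methylene end of the three-carbon chain stays outside it, still doubly bonded to C8.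

The drawing shows further changes inside the partners. C5-N6 drops to a double bond. C1-C8 drops to a single bond. In the transition state the reacting atoms form a ring of five atoms.

What has to be known beyond this? How high is the barrier? Where on the path does the transition state lie? How long are the two new bonds near the top, and how long are they once the energy stands below the starting complex? Does the bonding change in one go, or is there a pause on the way?

A word on terms is needed, and it is this: bond orders are Wiberg bond orders in the IAO basis. The energies need their convention too: unless something else is named, an energy here is an electronic energy at B3LYP-D3(BJ)/def2-SVP in the gas phase, and a barrier is counted from the complex of the two partners.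

The place to look is near the top of the profile, at the two gaps between the partners. In the calculation, 25% into the stretch of the path in which the bonds change, the electronic energy at B3LYP-D3(BJ)/def2-SVP in the gas phase stands at 9.9 kcal/mol above the complex of the two partners; C5-C1 is 2.33 Å long (bond order 0.22), N2-C8 is 2.51 Å long (0.16).

Is this point close to the saddle point itself? According to the computed path, the transition state lies at 26% of the stretch of the path in which the bonds change. A verdict on that position is also available: judged by how far the bond changes have come, the transition state is early.

Now the height. The saddle point stands for a 9.8 kcal/mol barrier in electronic energy above the complex of the two partners at B3LYP-D3(BJ)/def2-SVP in the gas phase. A sceptic asks at once what a second method makes of the same geometry, and that gives a 12.5 kcal/mol barrier in electronic energy above the complex of the two partners at ωB97M-V/def2-TZVP//B3LYP-D3(BJ)/def2-SVP in the gas phase.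

Next comes the question of a pause. On this the finding is that along the path the bonds change in one stage.

What remains is to look at the same two contacts on the product side of the path, where the ring is closing and the energy can be read again. There, 73% into the stretch of the path in which the bonds change, the electronic energy at B3LYP-D3(BJ)/def2-SVP in the gas phase stands at 28.8 kcal/mol below the complex of the two partners; C5-C1 is 1.70 Å long (bond order 0.90), N2-C8 is 1.93 Å long (0.72).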